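`C=C/[CH:8]=[CH:3]\[CH:6]=[CH:2]/[CH2:5]c1ccoc1>>C=C[CH2:8]/[CH:3]=[CH:6]\[CH:2]=[CH:5]\c1ccoc1`

`C=C/[CH:8]=[CH:3]\[CH:6]=[CH:2]/[CH2:5]C(C)(C)C>>C=C[CH2:8]/[CH:3]=[CH:6]\[CH:2]=[CH:5]\C(C)(C)C`

As drawn, from left to right, either reaction is a [1,5]-sigmatropic hydrogen shift.

The 3-furyl member and the tert-butyl member share one backbone: an open chain of seven carbons with three carbon-carbon double bonds, each separated from the next by one single bond. A vinyl group stands at one end of the chain and the saturated carbon C5 at the other. Reading from the vinyl group, the next atoms are C8, C3, C6, C2 and C5. In both reactions H5-C5 breaks and H5-C8 forms, which carries H5 from one end of this five-carbon stretch to the other. C5-C2 and C6-C3 each rise to a double bond, while C2-C6 and C3-C8 each drop to a single bond. The vinyl group is drawn alike on both sides.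

The one group that changes sits directly on C5, the atom whose bond to H5 breaks. In the 3-furyl member it is a five-membered ring of four carbons and one oxygen, joined to C5 through a ring carbon that has no bond to the oxygen. In the tert-butyl member it is a carbon carrying three methyl groups. Each product has C8 as a saturated carbon between the vinyl group and C3, and the group now stands on C5, the alkene carbon at the end of the C5, C2, C6, C3 diene.

The geometries come from the gas phase for both media; electronic energy and the level B3LYP-D3(BJ)/def2-SVP apply to every barrier here; a barrier means, for both members, the height above the reactant at its lowest located minimum; no lower barrier is named where the two lie within 1.0 kcal/mol.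

In the gas phase the barrier is 36.4 kcal/mol for the 3-furyl member and 40.2 kcal/mol for the tert-butyl member; between the two lies a gap of 3.8 kcal/mol, the 3-furyl member being the lower.

In a conductor-like polarizable continuum model of acetonitrile, the 3-furyl member has a barrier of 37.3 kcal/mol and the tert-butyl member one of 40.8 kcal/mol; the 3-furyl member's is the lower by 3.5 kcal/mol.

From the gas phase to the conductor-like model of acetonitrile the 3-furyl member's barrier moves by +0.9 kcal/mol and the tert-butyl member's by +0.6 kcal/mol: the gap (the tert-butyl member's barrier less the 3-furyl member's) goes from +3.8 kcal/mol to +3.5 kcal/mol and so moves by 0.3 kcal/mol.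

Across 243 counted pairs of 139 reactions in this class, a barrier's move has a median size of 0.6 kcal/mol, a gap's move one of 0.1 kcal/mol, and eight of ten gaps move by no more than 0.4 kcal/mol; where the gap is called in the gas phase, in 113 pairs, the order holds in the conductor-like model of acetonitrile in 105, turns in none and is too close to call in 8; this pair is among those counted.

Where a further pair of the class comes in, the gap in the conductor-like model of acetonitrile is usually found within 0.4 kcal/mol of the gap in the gas phase; against a gap's 0.1 kcal/mol, a barrier's own median move is 0.6 kcal/mol: twice as much or more; these numbers are on the change of medium alone, not on how true the continuum model is.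

For this pair the gap's move is 0.3 kcal/mol: within the 0.4 kcal/mol that covers eight cases of ten; and the order stands: the lower barrier is the 3-furyl member's in the gas phase and in the conductor-like model of acetonitrile.

How often such an estimate holds was counted on some computed cases of the class; for further cases it may hold less often.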